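Question: for the addition of `[CH2:2]=[CH:6]/[CH:1]=[CH:5]/F` to `N#C/[CH:9]=[CH:4]/C#N`, which gives `N#C[C@H]1[C@H](C#N)CC=C[C@@H]1F`, how high is the barrier, how long are the two forming bonds at the transition state, and where on the path does that transition state lie?

The forecaster pictured a cycloaddition in which the four-carbon chain of one molecule adds across the double bond of the other. It reasoned that the two cyano groups would pull down the accepting orbital of the alkene. The forecaster thought of the fluorine on C5 as a weak lone-pair donor that should also withdraw inductively. Electron density was expected to flow from the chain to the dicyano alkene, so the barrier should lie below that of an unsubstituted pair. The forecaster judged that the fluorine would help only mildly, and it reasoned that this should keep the barrier from going very low.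

On the two new bonds, the forecaster argued that a donor at one end of the chain should enlarge the orbital coefficient at the opposite end, the methylene carbon C2. It therefore expected C2-C9 to be the shorter contact and C5-C4 the longer one. The forecaster assumed a moderate asymmetry, so the two lengths should differ without approaching a geometry with one bond made alone.

The forecaster reasoned that two pi bonds would be traded for two sigma bonds with a large release of energy. The transition state should then look like the starting molecules, with long forming bonds.

Now the calculation. As drawn, C2-C9 forms and C5-C4 forms, C6-C1 rises to a double bond, and C2-C6, C1-C5 and C9-C4 each drop to a single bond. The reacting atoms form a ring of six atoms at the transition state. For naming, partner A is `[CH2:2]=[CH:6]/[CH:1]=[CH:5]/F`, which bears C1, C2, C5 and C6, and partner B is `N#C/[CH:9]=[CH:4]/C#N`, which bears C4 and C9.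

Geometry comes before energy. The optimised saddle point has C2-C9 measuring 2.17 Å at the transition state. On this contact, the forecast of 2.15 Å for C2-C9 came out 0.02 Å too short, which counts as a hit. The other contact is found with C5-C4 measuring 2.33 Å. The forecast of 2.35 Å for C5-C4 came out 0.02 Å too long, which counts as a hit.

The motion across the saddle point is a single imaginary frequency of 471i cm-1, and along the path the bonds change in one stage.

For the energies a convention is needed: energies are given in electronic energy at ωB97M-V/def2-TZVP//B3LYP-D3(BJ)/def2-SVP in the gas phase, unless something else is named, and a barrier is counted from the separated molecules. The geometry level itself yields a barrier of 10.8 kcal/mol in electronic energy above the separated molecules at B3LYP-D3(BJ)/def2-SVP in the gas phase. Splitting that number up, the calculation asks for 19.2 kcal/mol of electronic energy to distort partner A into its transition-state shape at B3LYP-D3(BJ)/def2-SVP in the gas phase. The other molecule needs 10.7 kcal/mol of electronic energy to distort partner B into its transition-state shape at B3LYP-D3(BJ)/def2-SVP in the gas phase. Against these costs stands an electronic interaction energy of -19.0 kcal/mol between the two distorted partners at the transition state at B3LYP-D3(BJ)/def2-SVP in the gas phase. The refined single-point energy gives a barrier of 16.4 kcal/mol in electronic energy above the separated molecules at ωB97M-V/def2-TZVP//B3LYP-D3(BJ)/def2-SVP in the gas phase. As to the height, the blind forecast of 16.0 kcal/mol for the barrier in electronic energy above the separated molecules at ωB97M-V/def2-TZVP//B3LYP-D3(BJ)/def2-SVP in the gas phase came out 0.4 kcal/mol too low, which counts as a hit. The whole step ends with a reaction energy of -46.8 kcal/mol in electronic energy between the separate, relaxed molecules of the two sides at ωB97M-V/def2-TZVP//B3LYP-D3(BJ)/def2-SVP in the gas phase.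

What remains is the place of the saddle point on the path. One definition first: by bond order is meant the Wiberg bond order in the IAO basis, by charge the IAO charge, at B3LYP-D3(BJ)/def2-SVP. In these terms, C2-C9 has covered 39% of the way to its product bond order at the transition state, and C5-C4 has covered 31% of the way to its product bond order. On average the two forming bonds stand at 35% of their change in bond order. Regarding position, the blind forecast that the transition state would be early holds: this is an early transition state.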